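Start with what sits on the reacting atoms in `N#Cc1ccc(/[CH:1]=[CH:7]\[O:4][CH2:5][C:6]#[CH:9])cc1>>N#Cc1ccc([C@H:1]([CH:9]=[C:6]=[CH2:5])[CH:7]=[O:4])cc1`. C1 carries one hydrogen and a benzene ring with a cyano group para to it. C7, the other carbon of that double bond, carries O4. O4 is joined to the methylene carbon C5, and C5 is joined to C6 of a terminal alkyne whose end carbon, C9, bears one hydrogen. Reading across the arrow, C1-C9 forms and O4-C5 breaks. C7-O4 rises to a double bond, which gives an aldehyde, and C1-C7 drops to a single bond. C5-C6 rises to a double bond, and C6-C9 drops from a triple to a double bond. The reacting atoms form a ring of six atoms at the transition state.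

The step drawn here, read from left to right, is a propargyl Claisen-type [3,3]-sigmatropic rearrangement to an allene.

The forecaster pictured one concerted shift with bond making and bond breaking roughly synchronous. It reasoned that the ring made poor in electrons by the cyano group should absorb any negative charge at C1 and lower the barrier a little. The cis alkene was thought to bring no extra penalty from geometry. The forecaster argued that trading a carbon-oxygen single bond and a carbon-carbon double bond for a carbon-oxygen double bond and a carbon-carbon single bond should pay off well. It expected the allene to cost some of that gain. The loss of conjugation between the ring and the alkene should trim the gain a little further.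

Now for the height of the climb. For the energies that follow, the level is ωB97M-V/def2-TZVP//B3LYP-D3(BJ)/def2-SVP in the gas phase and the energies are given in electronic energy, unless something else is named; a barrier is counted from the reactant at its lowest located minimum. The calculation finds a barrier in electronic energy above the reactant at its lowest located minimum at ωB97M-V/def2-TZVP//B3LYP-D3(BJ)/def2-SVP in the gas phase that comes to 33.7 kcal/mol.

The blind forecast of 28.0 kcal/mol for the barrier in electronic energy above the reactant at its lowest located minimum at ωB97M-V/def2-TZVP//B3LYP-D3(BJ)/def2-SVP in the gas phase came out 5.7 kcal/mol too low.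

The count can also open at the minimum at the reactant end of the path. That starting point yields a barrier in electronic energy above the minimum at the reactant end of the path at ωB97M-V/def2-TZVP//B3LYP-D3(BJ)/def2-SVP in the gas phase that comes to 33.7 kcal/mol.

The same geometries at other levels come next: the barrier in electronic energy above the reactant at its lowest located minimum in the gas phase, always with the saddle point and the minima on both sides as optimised at B3LYP-D3(BJ)/def2-SVP, comes to 28.2 kcal/mol at B3LYP-D3(BJ)/def2-SVP, 30.3 kcal/mol at B3LYP/6-31G(d), 31.1 kcal/mol at PBE0-D3(BJ)/def2-SVP, 35.1 kcal/mol at ωB97X-D/def2-SVP and 33.7 kcal/mol at ωB97M-V/def2-TZVP. Now each shift against the level of the geometries, one at a time. To begin, in electronic energy in the gas phase, the change from B3LYP-D3(BJ)/def2-SVP to B3LYP/6-31G(d)//B3LYP-D3(BJ)/def2-SVP raises the barrier, counted from the reactant at its lowest located minimum, by 2.1 kcal/mol. Next, in electronic energy in the gas phase, the change from B3LYP-D3(BJ)/def2-SVP to PBE0-D3(BJ)/def2-SVP//B3LYP-D3(BJ)/def2-SVP raises the barrier, counted from the reactant at its lowest located minimum, by 2.9 kcal/mol. And in electronic energy in the gas phase, the change from B3LYP-D3(BJ)/def2-SVP to ωB97X-D/def2-SVP//B3LYP-D3(BJ)/def2-SVP raises the barrier, counted from the reactant at its lowest located minimum, by 6.9 kcal/mol.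

What remains is where the step leads. The path closes with a -18.2 kcal/mol reaction energy in electronic energy between the minima at the two ends of the path at ωB97M-V/def2-TZVP//B3LYP-D3(BJ)/def2-SVP in the gas phase. The same ends show a -17.6 kcal/mol reaction energy in electronic energy between the minima at the two ends of the path at B3LYP-D3(BJ)/def2-SVP in the gas phase. The step also carries a -18.3 kcal/mol reaction energy in electronic energy between the separate, relaxed molecules of the two sides at ωB97M-V/def2-TZVP//B3LYP-D3(BJ)/def2-SVP in the gas phase.

The blind forecast of -18.0 kcal/mol for the reaction energy in electronic energy between the separate, relaxed molecules of the two sides at ωB97M-V/def2-TZVP//B3LYP-D3(BJ)/def2-SVP in the gas phase came out 0.3 kcal/mol too high, which counts as a hit.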